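Three bonds have to change in `C[Si](C)(C)C[CH2:9][C:1](=O)[N-:7][Br:6]>>C[Si](C)(C)C[CH2:9][N:7]=[C:1]=O.[Br-:6]`: C9-N7 forms, C9-C1 breaks and N7-Br6 breaks. C1-N7 rises to a double bond. As drawn, N7 carries the negative charge, and Br6 ends as a free bromide ion. The trimethylsilyl group stays on the carbon next to C9, and none of its bonds change.

As drawn, from left to right, this step is a Hofmann rearrangement of an N-haloamide anion to an isocyanate and a halide ion.

How high is the saddle point between these two ends, and does it have one height or several? What happens to that height when the kind of energy changes, and from where is it counted?

Start with the bare electronic energy. Unless something else is named, an energy here is an electronic energy at ωB97M-V/def2-TZVP on geometries from B3LYP-D3(BJ)/ma-def2-SVP (with p functions on hydrogen) in a conductor-like polarizable continuum model of water, and a barrier is counted from the reactant at its lowest located minimum; the geometries were optimised in that medium too. The calculation gives a barrier of 18.0 kcal/mol in electronic energy above the reactant at its lowest located minimum at ωB97M-V/def2-TZVP//B3LYP-D3(BJ)/ma-def2-SVP (with p functions on hydrogen) in a conductor-like polarizable continuum model of water.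

What does vibration do to that height? Zero-point energy is the vibrational energy that a molecule keeps even in its lowest state. With this term in the count, the step has a barrier of 16.2 kcal/mol in electronic energy with zero-point energy above the reactant at its lowest located minimum at ωB97M-V/def2-TZVP//B3LYP-D3(BJ)/ma-def2-SVP (with p functions on hydrogen) in a conductor-like polarizable continuum model of water.

And the enthalpy? Here the saddle point comes out with a barrier of 16.6 kcal/mol in enthalpy above the reactant at its lowest located minimum at ωB97M-V/def2-TZVP//B3LYP-D3(BJ)/ma-def2-SVP (with p functions on hydrogen) in a conductor-like polarizable continuum model of water.

What does free energy make of the same saddle point? The calculation reaches a barrier of 14.7 kcal/mol in free energy (harmonic, 1 atm) above the reactant at its lowest located minimum at ωB97M-V/def2-TZVP//B3LYP-D3(BJ)/ma-def2-SVP (with p functions on hydrogen) in a conductor-like polarizable continuum model of water.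

How much hangs on the treatment of the low modes? A second treatment leaves the step with a barrier of 15.2 kcal/mol in free energy (low modes after Grimme, 1 atm) above the reactant at its lowest located minimum at ωB97M-V/def2-TZVP//B3LYP-D3(BJ)/ma-def2-SVP (with p functions on hydrogen) in a conductor-like polarizable continuum model of water. Put as a shift, going from electronic energy to free energy (low modes after Grimme, 1 atm) at B3LYP-D3(BJ)/ma-def2-SVP (with p functions on hydrogen) in a conductor-like polarizable continuum model of water lowers the barrier, counted from the reactant at its lowest located minimum, by 2.8 kcal/mol.

Does the standard state matter? With the harmonic treatment, the other standard state gives a barrier of 14.7 kcal/mol in free energy (harmonic, 1 M) above the reactant at its lowest located minimum at ωB97M-V/def2-TZVP//B3LYP-D3(BJ)/ma-def2-SVP (with p functions on hydrogen) in a conductor-like polarizable continuum model of water. With the second treatment of the low modes, it gives a barrier of 15.2 kcal/mol in free energy (low modes after Grimme, 1 M) above the reactant at its lowest located minimum at ωB97M-V/def2-TZVP//B3LYP-D3(BJ)/ma-def2-SVP (with p functions on hydrogen) in a conductor-like polarizable continuum model of water.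

All of these barriers start from the reactant at its lowest located minimum. Does the count have another start? The path itself begins at a minimum of its own. Counted from there, the calculation shows a barrier of 17.1 kcal/mol in electronic energy above the minimum at the reactant end of the path at ωB97M-V/def2-TZVP//B3LYP-D3(BJ)/ma-def2-SVP (with p functions on hydrogen) in a conductor-like polarizable continuum model of water.

Where does the step lead? The step has a -41.4 kcal/mol reaction energy in electronic energy between the minima at the two ends of the path at ωB97M-V/def2-TZVP//B3LYP-D3(BJ)/ma-def2-SVP (with p functions on hydrogen) in a conductor-like polarizable continuum model of water. The same path shows a -43.8 kcal/mol reaction energy in electronic energy between the minima at the two ends of the path at B3LYP-D3(BJ)/ma-def2-SVP (with p functions on hydrogen) in a conductor-like polarizable continuum model of water.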